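In the reaction `C/[N:1]=[N+:8](\C)[N-:6]c1ccc(F)cc1.Cl[C:5]#[CH:2]>>C[N:1]1[N:8](C)[N:6](c2ccc(F)cc2)[CH:2]=[C:5]1Cl`, methyl groups sit on N1 and N8 of an open chain of three nitrogen atoms, and a para-fluorophenyl group sits on N6. N1 is one end of this chain and is joined by a double bond to the central N8, which carries a formal positive charge. N6, the other end, carries a formal negative charge and is joined to N8 by a single bond. The other molecule is chloroethyne, with a triple bond between C5 and C2, a chlorine atom on C5 and a hydrogen atom on C2.

Two bonds form, each between one end of the nitrogen chain and one carbon. N1 attacks the chlorine-bearing carbon as N1-C5 forms, and N6 attacks the hydrogen-bearing carbon as N6-C2 forms. No bond breaks as drawn. N1-N8 drops to a single bond, and C5-C2 drops to a double bond. The product contains a new ring of five atoms, three of nitrogen and two of carbon, and carries no formal charge. In it N1 bears C5 beside its methyl group, and N6 bears C2 beside its aryl group.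

This reaction's class has a card (a summary in numbers, counted over reactions of one class), which rests on 46 reactions of our own computing; each is, as drawn, a 1,3-dipolar cycloaddition of an azimine to an alkyne; these reactions all pair an azimine that bears methyl groups on its middle nitrogen and one end nitrogen and a group on the other, with a terminal alkyne; for each the path counted is the one that bonds the substituted carbon of the alkyne to the methyl-bearing end nitrogen of the dipole; in all they have 15 to 19 non-hydrogen atoms. The level is ωB97M-V/def2-TZVP//B3LYP-D3(BJ)/def2-SVP in the gas phase, the energies are electronic, and a barrier counts from the separated molecules. With 13.3 kcal/mol as their median, eight of ten of the card's barriers fall between 10.8 kcal/mol and 17.9 kcal/mol. As an estimate for a member left out, the median of the others has a mean absolute error of 2.4 kcal/mol; for 48% of the members it lies within two kcal/mol. The other members' median gives this reaction 13.3 kcal/mol. The barrier that the calculation finds for this reaction is 15.7 kcal/mol. Against the card's middle eight tenths this barrier lies inside the span. The estimate is 2.4 kcal/mol too low; this miss is about as large as the card's mean error, 2.4 kcal/mol. At the saddle point, eight of ten of the card's reactions show N1-C5 at 2.08 Å to 2.27 Å; estimate 2.14 Å, calculation 2.08 Å; eight of ten of the card's reactions show N6-C2 at 2.05 Å to 2.25 Å; estimate 2.16 Å, calculation 2.24 Å. In the calculation N6-C2 is the longer of the two forming bonds; the estimate has them equally long to within 0.03 Å.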